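On both sides of this step every bond stays in place, every label sits on the same atom, and we draw the molecule here: `[CH2:9]1[CH:5]([NH:1]Cc2ccc(cc2)F)[CH2:7][CH2:2][N:4]([C:3](=[O:6])/C=C/c2c(F)cccc2F)[CH2:8]1`. The moving part is the ring C2-C7-C5-C9-C8-N4. The motion is a piperidine ring moving out of its chair. The acyl group on N4 carries the alkene and the difluorophenyl ring, and C5 carries N1 with its fluorobenzyl arm. The origin of the geometries and energies is OrbMol v2 (a neural network potential). N1 on C5 is equatorial in the starting chair.

The forecaster started from the amide: N4 sat flattened and conjugated with the carbonyl C3-O6, and this, it reasoned, left the ring torsions softer than in an all-carbon ring. It also judged that torsions about N4 carried less eclipsing penalty, since N4 held no hydrogen to clash with its neighbours, and it took both the barrier and the energy of the twist-boat down a little on that account. It saw strain between the acyl group and the ring carbons C2 and C8, but that strain was already there in the chair and might ease on twisting, which helped the distortion. It placed N1 in a roomy pseudo-equatorial site in the twist form at little cost, and it treated the benzyl arm and the difluorophenyl cinnamoyl unit as spectators. It weighed a contact between the hydrogen on N1 and O6 across the ring in a boat-like form, then judged it poor, as the carbonyl pointed sideways in the amide plane, and allowed at most a small stabilisation of the end form. It therefore settled on a half-chair-like barrier and a twist-boat end form sitting some way above the start.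

Now we set the forecast aside and turn to the calculation. The potential imitates ωB97M-V with def2-TZVPD. From the chair the ring moves to a boat-like form. We begin at the ring nitrogen, where the ring meets the acyl group. At the saddle point the total of the bond angles around N4 comes to 360°; it is about 360° in the chair and about 360° in the boat-like form. At the transition state the departure from flat about C3-N4 comes to about 0°. The measure is gas-phase electronic energy, from the starting minimum. On the board we now write a climb of 6.8 kcal/mol to the saddle point. The barrier is that of one initial conformer. The guess for the barrier, 9.8 kcal/mol, turned out 3.0 kcal/mol too high. The step ends 3.8 kcal/mol above its start. The forecast of 4.3 kcal/mol for the end minus the start proved 0.5 kcal/mol too high. We finish the energy diagram with a barrier of 3.0 kcal/mol for the way back. The other chair lies beyond this step and was not calculated.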